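On seeing `[CH3:4][OH:7].CC(=O)N(C)C(C)(C)[CH:5]=[O:9]>>[CH2:4]=[O:7].CC(=O)N(C)C(C)(C)[CH2:5][OH:9]`, the forecaster thought of a trade of one aldehyde for another and of one primary alcohol for another. The step drawn here, read from left to right, is an uncatalysed transfer of two hydrogens from an alcohol to a carbonyl group. Partner A is `[CH3:4][OH:7]`, which bears H7, H4, C4 and O7, and partner B is `CC(=O)N(C)C(C)(C)[CH:5]=[O:9]`, which bears C5 and O9. In partner B the carbonyl carbon C5 is joined to a carbon with two methyl groups, and that carbon also bears the nitrogen of an amide, which carries a methyl group of its own. Four bonds are at stake in the drawing: H4-C4 and O7-H7 break, while H4-C5 and H7-O9 form. C4-O7 rises to a double bond and C5-O9 drops to a single bond.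

The forecaster pictured H4 crossing from C4 to C5 as a hydride-like particle and H7 crossing from O7 to O9 as a proton. It reasoned that no metal or acid would assist the polarization. The hydride should then have to leave a carbon only weakly activated by its hydroxyl neighbor and should arrive at a carbonyl carbon of no strong electrophilicity. The forecaster judged the amide too remote to take part. The loss of freedom in tying two molecules into one ring should add an entropy penalty to the free energy barrier. The forecaster expected the exchange to be close to thermoneutral or mildly uphill, with formaldehyde slightly less stabilized than the substituted aldehyde. That balance should place the transition state in the middle of the path, so the forecaster concluded that it would be central. The forecaster expected the hydride transfer to be the more demanding component. It thought H4-C4 would be stretched but not yet broken at the transition state. The oxygen-to-oxygen motion of H7 should be cheap.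

The calculation locates a saddle point with a single imaginary frequency of 1459i cm-1, and the path runs in one stage. On the carbon side of partner A the path opens with H4-C4 at 1.11 Å at the reactant end of the path and continues to H4-C4 at 1.33 Å at the transition state. The forecast of 1.38 Å for H4-C4 came out 0.05 Å too long, which counts as a hit. On the oxygen side of partner A the optimised structures have O7-H7 at 0.98 Å at the reactant end of the path and then O7-H7 at 1.17 Å at the transition state. The forecast of 1.20 Å for O7-H7 came out 0.03 Å too long, which counts as a hit. For the bonds under construction, partner B shows H4-C5 at 1.32 Å and H7-O9 at 1.21 Å. The finished bonds are H4-C5 at 1.10 Å at the product end of the path and H7-O9 at 0.97 Å. As for the vibration that carries the atoms across, H4-C4 makes up 19% of the stretching of the four forming and breaking bonds in the imaginary mode, and H4-C5 makes up 18% of the stretching of the four forming and breaking bonds in the imaginary mode. On the oxygen side of the same vibration, O7-H7 makes up 30% of the stretching of the four forming and breaking bonds in the imaginary mode, and H7-O9 makes up 33% of the stretching of the four forming and breaking bonds in the imaginary mode.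

Lengths alone leave open how much of each bond remains. Charges are IAO charges and bond orders are Wiberg bond orders in the IAO basis, at B3LYP-D3(BJ)/def2-SVP. The two departing bonds carry a bond order of 0.45 for H4-C4 at the transition state and a bond order of 0.46 for O7-H7. The two arriving bonds carry a bond order of 0.47 for H4-C5 and a bond order of 0.42 for H7-O9. The carbon-oxygen bonds stand at a bond order of 1.32 for C4-O7 and a bond order of 1.31 for C5-O9. Measured against the two ends of the path, H4-C4 has covered 52% of the way to its product bond order, and O7-H7 has covered 46% of the way to its product bond order. On the receiving side, H4-C5 has covered 50% of the way to its product bond order, and H7-O9 has covered 47% of the way to its product bond order. On average the four forming and breaking bonds stand at 49% of their change in bond order. The blind forecast that the transition state would be central holds: the transition state is central.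

The carbon of partner A carries -0.16 e on C4 at the reactant end of the path and then 0.02 e on C4 at the transition state. The carbon of partner B carries 0.29 e on C5 at the reactant end of the path and then 0.13 e on C5 at the transition state. On the orbital side, the gap from the HOMO of partner A to the LUMO of partner B at B3LYP-D3(BJ)/def2-SVP, 7.2 eV, is smaller than the gap from the HOMO of partner B to the LUMO of partner A at B3LYP-D3(BJ)/def2-SVP, 7.9 eV.

The energies remain. Energies are given in free energy (low modes after Grimme, 1 atm) at ωB97M-V/def2-TZVP//B3LYP-D3(BJ)/def2-SVP in the gas phase, unless something else is named, and a barrier is counted from the separated molecules. The step carries a 6.7 kcal/mol reaction energy in free energy (low modes after Grimme, 1 atm) between the separate, relaxed molecules of the two sides at ωB97M-V/def2-TZVP//B3LYP-D3(BJ)/def2-SVP in the gas phase. Reaching the saddle point costs each partner distortion, and the electronic distortion energy of partner B at B3LYP-D3(BJ)/def2-SVP in the gas phase, 20.3 kcal/mol, is smaller than that of partner A, 43.0 kcal/mol. The 43.0 kcal/mol of electronic energy to distort partner A, the 20.3 kcal/mol of electronic energy to distort partner B and the electronic interaction energy of -40.4 kcal/mol between them add up to the barrier of 22.9 kcal/mol in electronic energy above the separated molecules at B3LYP-D3(BJ)/def2-SVP in the gas phase. A surrounding continuum also enters the electronic climb. Going from the gas phase to the SMD (solvation model based on density) continuum model of toluene at B3LYP-D3(BJ)/def2-SVP, in electronic energy, raises the barrier, counted from the separated molecules, by 2.1 kcal/mol. Going from the gas phase to the SMD (solvation model based on density) continuum model of acetonitrile at B3LYP-D3(BJ)/def2-SVP, in electronic energy, raises the barrier, counted from the separated molecules, by 4.2 kcal/mol. The free-energy climb comes next. The barrier in free energy (low modes after Grimme, 1 atm) above the separated molecules in the gas phase, always with the saddle point and the minima on both sides as optimised at B3LYP-D3(BJ)/def2-SVP, comes to 33.5 kcal/mol at B3LYP-D3(BJ)/def2-SVP, 42.6 kcal/mol at B3LYP/6-31G(d), 37.5 kcal/mol at B3LYP-D3(BJ)/6-31G(d), 41.6 kcal/mol at ωB97X-D/def2-TZVP and 42.3 kcal/mol at ωB97M-V/def2-TZVP. The blind forecast of 42.0 kcal/mol for the barrier in free energy (low modes after Grimme, 1 atm) above the separated molecules at ωB97M-V/def2-TZVP//B3LYP-D3(BJ)/def2-SVP in the gas phase came out 0.3 kcal/mol too low, which counts as a hit.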